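Looking at `C=[C:6]([CH2:9]O)[CH2:1][C:2](=O)CN` on the board, the forecaster thought of a four-centre fragmentation. The forecaster reasoned that a ring of four carbons would leave the migrating carbon with poor overlap to either partner. It reasoned that the orbital phases of such a carbon shift would be badly suited to it, so the electronic cost should be severe. The forecaster argued that the ketone group would help the migrating carbon arrive, but that the aminomethyl group should not take part, mistaking it for a remote group when it is bonded directly to the reacting carbon C2. It thought that the hydroxyl group could lend the step an ionic flavour, but that charge separation without a medium would be expensive. The forecaster judged that the allene would be energy-rich, so the transition state should be central in character. It expected both bonds to the migrating carbon to be stretched alike, and it guessed the forming one to be the slightly longer of the two.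

Now let us read the drawing ourselves. We write the whole step as `C=[C:6]([CH2:9]O)[CH2:1][C:2](=O)CN>>NC[C:2](=O)[CH2:9]O.C=[C:6]=[CH2:1]`. In the reactant, C6 carries the hydroxymethyl carbon C9 and the methylene carbon C1, and C1 is bonded to the carbonyl carbon C2. On the product side we have two molecules, `NC[C:2](=O)[CH2:9]O` and `C=[C:6]=[CH2:1]`. So C9-C2 forms, C9-C6 breaks and C1-C2 breaks. C1-C6 rises to a double bond, which gives the allene. The four reacting atoms C2, C1, C6 and C9 make up a ring of four at the transition state.

What does that ring look like? For the geometry of the saddle point the calculation gives lengths of 1.93 Å for C9-C2 and 2.38 Å for C9-C6 and 1.65 Å for C1-C2 at the transition state. On the two bonds to C9: C9-C6 at the transition state, 2.38 Å, is longer than C9-C2, 1.93 Å.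

Before we talk of how much bonding is there, a word on terms: by bond order is meant the Wiberg bond order in the IAO basis, by charge the IAO charge, at B3LYP-D3(BJ)/def2-SVP on the data set's geometries. The calculation gives a C9-C2 bond order of 0.54 at the transition state and a C9-C6 bond order of 0.22. For the tether and the allene bond it gives a C1-C2 bond order of 0.73 and a C1-C6 bond order of 1.20. On how far each has changed: C9-C2 has made 55% of its change in bond order, and C9-C6 has made 77% of its change in bond order. For the tether, C1-C2 has made 24% of its change in bond order. On that tether against the broken bond to C9: at the transition state, C9-C6 is further along than C1-C2. Over all three, the three forming and breaking bonds have made 52% of their change in bond order on average at the transition state. For the charges around the ring the calculation gives -0.11 e on C9 and 0.28 e on C2.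

Now we need energies, and a convention for them: unless something else is named, an energy here is an electronic energy at B3LYP-D3/TZVP in the gas phase, and a barrier is counted from the reactant as the data set optimised it on its own. The RGD1 data set gives the energies, at B3LYP-D3/TZVP; ours, on the set's geometries, are the bond orders and charges, at B3LYP-D3(BJ)/def2-SVP; the set assigned the saddle point to this reaction with a trained classifier, and it reports no path followed from it at a DFT level. For the height of the saddle point the calculation gives a barrier in electronic energy at B3LYP-D3/TZVP in the gas phase (above the reactant as the data set optimised it on its own) that comes to 96.0 kcal/mol. Between the two sides it gives a 33.6 kcal/mol reaction energy in electronic energy at B3LYP-D3/TZVP in the gas phase (between the molecules of the two sides, each as the data set optimised it on its own). For the way back it gives a reverse barrier of 62.4 kcal/mol in electronic energy at B3LYP-D3/TZVP in the gas phase (above the separate products, each as the data set optimised it on its own).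

We can now go down the list, item by item. On the character of the saddle point: the blind forecast that the transition state would be central holds: the saddle point is central. On the forming bond: the blind forecast of 2.20 Å for C9-C2 at the transition state came out 0.27 Å too long. On the breaking bond to C9: the forecast of 2.10 Å for C9-C6 came out 0.28 Å too short. On the barrier: the blind forecast of 68.0 kcal/mol for the barrier in electronic energy at B3LYP-D3/TZVP in the gas phase (above the reactant as the data set optimised it on its own) came out 28.0 kcal/mol too low.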